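The reaction as drawn is `O=[C:9]=[C:1](Cl)Cl.C[Si](C)(C)[C:8]#[C:3]S(C)(=O)=O>>C[Si](C)(C)[C:8]1=[C:3](S(C)(=O)=O)[C:1](Cl)(Cl)[C:9]1=O`. In the left-hand molecule, C1 carries two chlorine atoms and a double bond to C9, and C9 carries the oxygen. In the alkyne, C8 bears the trimethylsilyl group and C3 bears the methylsulfonyl group.

Which bonds must change? Two bonds form, C1-C3 and C9-C8. C1-C9 drops to a single bond. C8-C3, triple on the left, stands double on the right. The product holds a four-membered ring, with the atoms in the order C1, C3, C8, C9. Its two chlorine atoms stand on the ring carbon bonded to C3, and its carbonyl carbon is bonded to C8, the carbon with the silyl group.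

As drawn, from left to right, this step is a [2+2] cycloaddition of a ketene with an alkyne to a cyclobutenone. A second start with the sulfonyl group turned by a quarter turn about its bond to the alkyne carbon fell back into the same saddle point (b3lyp-d3bj with def2-svp), so no second one was found, and only this one turn was tried.

The saddle point and the minima on both sides were optimised at B3LYP-D3(BJ)/def2-SVP, and every other level here is a single point on those structures. How high is the barrier, what is the reaction energy, and how far do the two numbers differ from level to level?

Unless something else is named, barriers are counted from the separated molecules and given in electronic energy, in the gas phase, at B3LYP-D3(BJ)/def2-SVP. The geometry's own level gives a 7.2 kcal/mol barrier in electronic energy above the separated molecules at B3LYP-D3(BJ)/def2-SVP in the gas phase. Across the whole step it gives a reaction energy that comes to -60.3 kcal/mol in electronic energy between the separate, relaxed molecules of the two sides at B3LYP-D3(BJ)/def2-SVP in the gas phase.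

What happens when the basis set alone is exchanged? On those geometries the calculation yields a 7.7 kcal/mol barrier in electronic energy above the separated molecules at B3LYP-D3(BJ)/6-31G(d)//B3LYP-D3(BJ)/def2-SVP in the gas phase. For the two sides it yields a reaction energy that comes to -58.3 kcal/mol in electronic energy between the separate, relaxed molecules of the two sides at B3LYP-D3(BJ)/6-31G(d)//B3LYP-D3(BJ)/def2-SVP in the gas phase. From B3LYP-D3(BJ)/def2-SVP to B3LYP-D3(BJ)/6-31G(d)//B3LYP-D3(BJ)/def2-SVP the barrier, counted from the separated molecules, moves by 0.5 kcal/mol: the two values count as about the same; both barriers are in electronic energy in the gas phase.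

The next question concerns PBE0-D3(BJ)/def2-TZVP, where functional and basis set are both exchanged. What does it give for the same structures? The step now has an 8.1 kcal/mol barrier in electronic energy above the separated molecules at PBE0-D3(BJ)/def2-TZVP//B3LYP-D3(BJ)/def2-SVP in the gas phase. Between the two sides stands a reaction energy that comes to -56.8 kcal/mol in electronic energy between the separate, relaxed molecules of the two sides at PBE0-D3(BJ)/def2-TZVP//B3LYP-D3(BJ)/def2-SVP in the gas phase. From B3LYP-D3(BJ)/def2-SVP to PBE0-D3(BJ)/def2-TZVP//B3LYP-D3(BJ)/def2-SVP the barrier, counted from the separated molecules, moves by 0.9 kcal/mol: the two values count as about the same; both barriers are in electronic energy in the gas phase.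

What comes of keeping that basis set and taking another functional, as ωB97M-V/def2-TZVP does? On the same geometries the calculation returns a 16.1 kcal/mol barrier in electronic energy above the separated molecules at ωB97M-V/def2-TZVP//B3LYP-D3(BJ)/def2-SVP in the gas phase. The two sides are linked by a reaction energy that comes to -51.9 kcal/mol in electronic energy between the separate, relaxed molecules of the two sides at ωB97M-V/def2-TZVP//B3LYP-D3(BJ)/def2-SVP in the gas phase. From B3LYP-D3(BJ)/def2-SVP to ωB97M-V/def2-TZVP//B3LYP-D3(BJ)/def2-SVP the barrier, counted from the separated molecules, rises by 8.9 kcal/mol; both barriers are in electronic energy in the gas phase.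

One level remains, ωB97X-D/6-311+G(d,p), with a basis set of its own. What does it say of this one saddle point? Here the step has a 14.5 kcal/mol barrier in electronic energy above the separated molecules at ωB97X-D/6-311+G(d,p)//B3LYP-D3(BJ)/def2-SVP in the gas phase. For the two sides there is a reaction energy that comes to -57.2 kcal/mol in electronic energy between the separate, relaxed molecules of the two sides at ωB97X-D/6-311+G(d,p)//B3LYP-D3(BJ)/def2-SVP in the gas phase. From B3LYP-D3(BJ)/def2-SVP to ωB97X-D/6-311+G(d,p)//B3LYP-D3(BJ)/def2-SVP the barrier, counted from the separated molecules, rises by 7.3 kcal/mol; both barriers are in electronic energy in the gas phase.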